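A: The step on the board is `CO[C:5](=[CH2:3])[O:7][CH2:4][C:6](c1ccncc1)=[CH2:9]>>CO[C:5]([CH2:3][CH2:9][C:6](c1ccncc1)=[CH2:4])=[O:7]`. The forecaster thought at once of one cyclic shift running from C3 through C5, O7, C4 and C6 to C9.

B: Give it its class.

A: The step drawn here, read from left to right, is a Claisen-type [3,3]-sigmatropic rearrangement of an allyl vinyl or allyl aryl ether, sulfide or amine.

B: What can be read off the drawing?

A: C5 carries a methoxy group, the ether oxygen O7 and a double bond to the methylene C3. O7 is bonded to C4, and C4 to C6, which bears the pyridine ring and a double bond to the methylene C9. C3-C9 forms and O7-C4 breaks. C5-O7 rises to a double bond and C4-C6 rises to a double bond, while C3-C5 and C6-C9 each drop to a single bond.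

B: What was the methoxy group on C5 supposed to do?

A: The forecaster reasoned that this extra oxygen would push electron density into the developing carbonyl. It reasoned that the barrier would come down as a result. The forecaster expected a looser transition state, with the breaking and the forming bond both extended.

B: The path in question runs through a boat, with the six reacting atoms lying roughly as in the boat form of cyclohexane. What was that supposed to cost?

A: The forecaster expected eclipsing across the six atoms. It also expected repulsion between the two pi systems lying over one another. The forecaster reasoned that these two costs should put the boat barrier above that of a chair.

B: And the saddle point itself?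

A: C3-C9 should stay long there, and O7-C4 should be clearly stretched. The forecaster judged that the transition state would be central, roughly midway in overall progress.

B: Then to the calculation. How high is the climb?

A: Throughout, energies are given in electronic energy at B3LYP-D3(BJ)/def2-TZVP//B3LYP-D3(BJ)/def2-SVP in the gas phase and a barrier is counted from the reactant at its lowest located minimum, unless something else is named. The calculation gives a 20.3 kcal/mol barrier above the reactant at its lowest located minimum, in electronic energy at B3LYP-D3(BJ)/def2-TZVP//B3LYP-D3(BJ)/def2-SVP in the gas phase. The blind forecast of 27.0 kcal/mol for the barrier in electronic energy above the reactant at its lowest located minimum at B3LYP-D3(BJ)/def2-TZVP//B3LYP-D3(BJ)/def2-SVP in the gas phase was 6.7 kcal/mol too high.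

B: And the step as a whole?

A: Across the whole step stands a reaction energy that comes to -36.4 kcal/mol between the reactant and the product, each at its lowest located minimum, in electronic energy at B3LYP-D3(BJ)/def2-TZVP//B3LYP-D3(BJ)/def2-SVP in the gas phase.

B: Now the new bond.

A: The product has a C3-C9 distance of 1.54 Å at the product end of the path, and the optimised saddle point has a C3-C9 distance of 2.43 Å at the transition state. The forecast of 2.30 Å for C3-C9 was 0.13 Å too short, which counts as a hit.

B: The bond that goes?

A: The path opens with an O7-C4 distance of 1.42 Å at the reactant end of the path and reaches an O7-C4 distance of 1.80 Å at the transition state. The forecast of 2.05 Å for O7-C4 was 0.25 Å too long.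

B: Can we look at the electrons next?

A: Yes, and the charges are IAO charges and the bond orders are of Wiberg's kind, in the IAO basis, at B3LYP-D3(BJ)/def2-SVP. At the ether oxygen, the path opens with O7 with a charge of -0.35 e at the reactant end of the path and reaches O7 with a charge of -0.43 e at the transition state. At the vinyl end, it opens with C3 with a charge of -0.45 e at the reactant end of the path and reaches C3 with a charge of -0.38 e at the transition state.

B: How far have the two main bonds come?

A: C3-C9 has covered 29% of the way to its product bond order. O7-C4 has covered 44% of the way to its product bond order. The saddle point carries a bond order of 0.29 for C3-C9 and a bond order of 0.52 for O7-C4.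

B: And the four bonds around them?

A: On the side of C5 stands a bond order of 1.30 for C5-O7, beside a bond order of 1.47 for C3-C5. On the side of C6 stands a bond order of 1.27 for C4-C6, beside a bond order of 1.53 for C6-C9.

B: What do the two main bonds give on average?

A: On average the two forming and breaking bonds stand at 37% of their change in bond order.

B: And the path as a whole?

A: Along the path the bonds change in one stage, with a synchronicity of 0.79 at the transition state.

B: Where does that leave the transition state?

A: The blind forecast that the transition state would be central does not hold: this is an early transition state.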